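The bonds to be made and broken can be read off `CO[C:7]1=[N:3][C@H:1](C(C)(C)C)[CH2:5]1>>CO[C:7](/[N:3]=[CH:1]/C(C)(C)C)=[CH2:5]`: C1-C5 breaks, C5-C7 rises to a double bond, N3-C1 rises to a double bond, and C7-N3 drops to a single bond. The reactant holds a four-membered ring that carries a methoxy group on one ring carbon and a tert-butyl group on another; the product is an open chain. The step drawn here, read from left to right, is a four-electron ring opening of a 1-azetine. One saddle point separates the two structures. How high is it? And what does its height become once the kind of energy or the level of theory is changed?

Height needs a convention: unless something else is named, an energy here is an electronic energy at ωB97M-V/def2-TZVP on geometries from B3LYP-D3(BJ)/def2-SVP in the gas phase, and a barrier is counted from the reactant at its lowest located minimum. On that convention, the calculation gives a barrier of 37.5 kcal/mol in electronic energy above the reactant at its lowest located minimum at ωB97M-V/def2-TZVP//B3LYP-D3(BJ)/def2-SVP in the gas phase.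

The vibrations enter next. Taking zero-point energy into the count, the step has a barrier of 35.4 kcal/mol in electronic energy with zero-point energy above the reactant at its lowest located minimum at ωB97M-V/def2-TZVP//B3LYP-D3(BJ)/def2-SVP in the gas phase. Enthalpy comes next, with a barrier of 35.6 kcal/mol in enthalpy above the reactant at its lowest located minimum at ωB97M-V/def2-TZVP//B3LYP-D3(BJ)/def2-SVP in the gas phase. The next quantity is the one that enters the rate constant in transition-state theory: the reversible work of carrying the reactant to the transition state at constant temperature and pressure. The harmonic treatment of that quantity yields a barrier of 35.1 kcal/mol in free energy (harmonic, 1 atm) above the reactant at its lowest located minimum at ωB97M-V/def2-TZVP//B3LYP-D3(BJ)/def2-SVP in the gas phase. Handling the low modes by a separate treatment, the calculation arrives at a barrier of 35.2 kcal/mol in free energy (low modes after Grimme, 1 atm) above the reactant at its lowest located minimum at ωB97M-V/def2-TZVP//B3LYP-D3(BJ)/def2-SVP in the gas phase. The standard state is the remaining choice among the kinds of energy. For the harmonic treatment, the other standard state gives a barrier of 35.1 kcal/mol in free energy (harmonic, 1 M) above the reactant at its lowest located minimum at ωB97M-V/def2-TZVP//B3LYP-D3(BJ)/def2-SVP in the gas phase. For the low modes treated apart, it gives a barrier of 35.2 kcal/mol in free energy (low modes after Grimme, 1 M) above the reactant at its lowest located minimum at ωB97M-V/def2-TZVP//B3LYP-D3(BJ)/def2-SVP in the gas phase.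

The level of theory is the second question, with the structures left untouched. The barrier in electronic energy above the reactant at its lowest located minimum in the gas phase, always with the saddle point and the minima on both sides as optimised at B3LYP-D3(BJ)/def2-SVP, comes to 33.9 kcal/mol at B3LYP-D3(BJ)/def2-SVP, 38.9 kcal/mol at ωB97X-D/6-311+G(d,p), 39.7 kcal/mol at ωB97X-D/def2-SVP, 38.5 kcal/mol at ωB97X-D/def2-TZVP and 37.5 kcal/mol at ωB97M-V/def2-TZVP. Counted against the geometries' own level, in electronic energy in the gas phase, the change from B3LYP-D3(BJ)/def2-SVP to ωB97X-D/6-311+G(d,p)//B3LYP-D3(BJ)/def2-SVP raises the barrier, counted from the reactant at its lowest located minimum, by 5.0 kcal/mol. On the same count, in electronic energy in the gas phase, the change from B3LYP-D3(BJ)/def2-SVP to ωB97X-D/def2-SVP//B3LYP-D3(BJ)/def2-SVP raises the barrier, counted from the reactant at its lowest located minimum, by 5.8 kcal/mol. On that count again, in electronic energy in the gas phase, the change from B3LYP-D3(BJ)/def2-SVP to ωB97X-D/def2-TZVP//B3LYP-D3(BJ)/def2-SVP raises the barrier, counted from the reactant at its lowest located minimum, by 4.6 kcal/mol.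

The step carries a reaction energy of 2.5 kcal/mol in electronic energy between the minima at the two ends of the path at B3LYP-D3(BJ)/def2-SVP in the gas phase. It also carries a reaction energy of 7.3 kcal/mol in electronic energy between the minima at the two ends of the path at ωB97M-V/def2-TZVP//B3LYP-D3(BJ)/def2-SVP in the gas phase.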